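Exam question: on one fixed set of geometries, how high is the barrier of `N#CC[N:3]=[N+:6]=[N-:1].COc1cccc(C[C:7]#[CH:5])c1>>COc1cccc(C[c:7]2[n:3](CC#N)[n:6][n:1][cH:5]2)c1` at each level of theory, and what does each change of level do to it?

Two new bonds have to be made, N3-C7 and N1-C5. No bond is drawn as breaking outright: N3 stays attached to N6, N6 to N1, and C7 to C5. The terminal nitrogen N1 of the azide closes onto C5, the alkyne carbon that carries hydrogen. N3, the nitrogen that bears the cyanomethyl group, closes onto C7, the alkyne carbon that bears the methylene group linked to the methoxyphenyl ring. The product holds a five-membered ring of N3, N6, N1, C5 and C7. As drawn, from left to right, this step is a 1,3-dipolar cycloaddition of an azide to an alkyne.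

The saddle point, where the reacting atoms form a ring of five atoms, and the minima on both sides were optimised at B3LYP-D3(BJ)/def2-SVP, and every other level is a single point on those geometries. What does going from the geometry's own level to each other level do to the barrier? What value does the barrier take at each level? What reaction energy belongs to each? Energies are given in electronic energy at B3LYP-D3(BJ)/def2-SVP in the gas phase and a barrier is counted from the separated molecules, unless something else is named.

Two of the other levels share one basis set and differ in functional. For the one, with B3LYP-D3(BJ)/def2-SVP as the reference, B3LYP/6-31G(d)//B3LYP-D3(BJ)/def2-SVP gives a barrier, counted from the separated molecules, that is 7.6 kcal/mol higher, in electronic energy in the gas phase. For its partner on that basis set, with B3LYP-D3(BJ)/def2-SVP as the reference, M06-2X/6-31G(d)//B3LYP-D3(BJ)/def2-SVP gives a barrier, counted from the separated molecules, that is 4.1 kcal/mol higher, in electronic energy in the gas phase. The remaining two levels share one functional and differ in basis set. Here with B3LYP-D3(BJ)/def2-SVP as the reference, PBE0-D3(BJ)/def2-SVP//B3LYP-D3(BJ)/def2-SVP moves the barrier, counted from the separated molecules, by no more than 0.2 kcal/mol, in electronic energy in the gas phase: the two values count as about the same. For the other member of this pair, with B3LYP-D3(BJ)/def2-SVP as the reference, PBE0-D3(BJ)/def2-TZVP//B3LYP-D3(BJ)/def2-SVP gives a barrier, counted from the separated molecules, that is 3.9 kcal/mol higher, in electronic energy in the gas phase.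

Now the barriers themselves, in the same order of levels, opened by the reference. The calculation gives an 8.9 kcal/mol barrier above the separated molecules, in electronic energy at B3LYP-D3(BJ)/def2-SVP in the gas phase. The next entry is a 16.5 kcal/mol barrier above the separated molecules, in electronic energy at B3LYP/6-31G(d)//B3LYP-D3(BJ)/def2-SVP in the gas phase. Its partner on the shared basis set yields a 13.0 kcal/mol barrier above the separated molecules, in electronic energy at M06-2X/6-31G(d)//B3LYP-D3(BJ)/def2-SVP in the gas phase. The pair with the shared functional opens with a 9.1 kcal/mol barrier above the separated molecules, in electronic energy at PBE0-D3(BJ)/def2-SVP//B3LYP-D3(BJ)/def2-SVP in the gas phase. It closes with a 12.8 kcal/mol barrier above the separated molecules, in electronic energy at PBE0-D3(BJ)/def2-TZVP//B3LYP-D3(BJ)/def2-SVP in the gas phase.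

What remains is the energy of the whole step, from the two separated reactants to the product `COc1cccc(Cc2cnnn2CC#N)c1`. The reference has a reaction energy that comes to -79.4 kcal/mol between the separate, relaxed molecules of the two sides, in electronic energy at B3LYP-D3(BJ)/def2-SVP in the gas phase. The single points, in the same order, begin with a reaction energy that comes to -71.5 kcal/mol between the separate, relaxed molecules of the two sides, in electronic energy at B3LYP/6-31G(d)//B3LYP-D3(BJ)/def2-SVP in the gas phase. Next stands a reaction energy that comes to -84.1 kcal/mol between the separate, relaxed molecules of the two sides, in electronic energy at M06-2X/6-31G(d)//B3LYP-D3(BJ)/def2-SVP in the gas phase. The third single point has a reaction energy that comes to -88.5 kcal/mol between the separate, relaxed molecules of the two sides, in electronic energy at PBE0-D3(BJ)/def2-SVP//B3LYP-D3(BJ)/def2-SVP in the gas phase. The fourth has a reaction energy that comes to -81.2 kcal/mol between the separate, relaxed molecules of the two sides, in electronic energy at PBE0-D3(BJ)/def2-TZVP//B3LYP-D3(BJ)/def2-SVP in the gas phase. Outside that comparison, ωB97M-V/def2-TZVP, which benchmarks usually find more accurate, gives this step a barrier of 15.5 kcal/mol and a reaction energy of -78.1 kcal/mol on the same geometries.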